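Let us put the step on the board: `CC(C)(C)OC[CH:7]=[O+:2][BH-:6](C)C>>CC(C)(C)OC[CH2:7][O:2][B:6](C)C`. The step drawn here, read from left to right, is a hydride shift from boron to carbon in the Lewis adduct of a borane and a carbonyl compound.

On seeing these structures the forecaster thought that the positive charge on O2 would make C7 strongly electrophilic. It reasoned that the formal negative charge on B6 would make H6 hydridic.

Let us check what the drawing itself gives us. O2 is bonded to both B6 and C7, two methyl groups stand on B6, and C7 carries a methylene group that leads on to a tert-butoxy group. H6-C7 forms and B6-H6 breaks. C7-O2 drops to a single bond, and the formal charges on O2 and B6 are gone in the product.

The forecaster pictured H6 passing from B6 to C7 with both atoms held together through O2. It reasoned that charges already separated in the reactant would give a large electronic driving force. It judged that the main cost would lie in the geometry of bridging boron and carbon with the moving hydride. It guessed a figure for the barrier from that cost. The forecaster concluded that so large a release of energy should give an early transition state. It expected B6-H6 to be stretched at that point, and it expected H6-C7 to be still long. It guessed a length for each of those two bonds.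

That is the reasoning on the left of our board. On the right we now write what the calculation has, and we take the energies ahead of the geometry. Energies are given in electronic energy at ωB97M-V/def2-TZVP//B3LYP-D3(BJ)/def2-SVP in the gas phase, unless something else is named, and a barrier is counted from the reactant at its lowest located minimum. Across the whole step we have a -48.0 kcal/mol reaction energy in electronic energy between the separate, relaxed molecules of the two sides at ωB97M-V/def2-TZVP//B3LYP-D3(BJ)/def2-SVP in the gas phase. The climb to the saddle point comes out as an 11.2 kcal/mol barrier in electronic energy above the reactant at its lowest located minimum at ωB97M-V/def2-TZVP//B3LYP-D3(BJ)/def2-SVP in the gas phase. The blind forecast of 9.0 kcal/mol for the barrier in electronic energy above the reactant at its lowest located minimum at ωB97M-V/def2-TZVP//B3LYP-D3(BJ)/def2-SVP in the gas phase came out 2.2 kcal/mol too low.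

Now the geometry, taking one side of the moving hydrogen at a time. On the boron side we begin with B6-H6 at 1.23 Å at the reactant end of the path. The next mark on the board is B6-H6 at 1.25 Å at the transition state. The forecast of 1.35 Å for B6-H6 came out 0.10 Å too long, which counts as a hit.

On the carbon side we write down the new bond in the product, H6-C7 at 1.10 Å at the product end of the path. We then turn to H6-C7 at 1.93 Å at the transition state. The forecast of 1.50 Å for H6-C7 came out 0.43 Å too short.

Distances are one thing, and electrons are another, so let us ask what the bonding looks like. Bond orders are Wiberg bond orders in the IAO basis and charges are IAO charges, at B3LYP-D3(BJ)/def2-SVP. The optimised saddle point has a bond order of 0.09 for H6-C7 at the transition state, along with a bond order of 0.81 for B6-H6. The two bonds at O2 stand beside them, with a bond order of 1.56 for C7-O2 and a bond order of 0.36 for B6-O2.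

Next come the charges, atom by atom along the route of the hydrogen. On boron we set 0.08 e on B6 at the reactant end of the path beside 0.17 e on B6 at the transition state. The migrating atom has -0.07 e on H6 at the reactant end of the path beside -0.01 e on H6 at the transition state. The receiving carbon has 0.29 e on C7 at the reactant end of the path beside 0.31 e on C7 at the transition state.

How far along the path does the saddle point stand? H6-C7 has covered 9% of the way to its product bond order, and B6-H6 has covered 14% of the way to its product bond order. The two forming and breaking bonds have made 12% of their change in bond order on average, and the calculation has a synchronicity of 0.78 at the transition state. The blind forecast that the transition state would be early holds: this is an early transition state.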